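`Clc1ccc([C:5]#[N+:2][S-:3])cc1.c1coc([CH:8]=[CH2:6])n1`

Two bonds to make, C5-C6 and S3-C8, in `Clc1ccc([C:5]#[N+:2][S-:3])cc1.c1coc([CH:8]=[CH2:6])n1>>Clc1ccc([C:5]2=[N:2][S:3][C@@H:8](c3ncco3)[CH2:6]2)cc1`. The step drawn here, read from left to right, is a 1,3-dipolar cycloaddition of a nitrile sulfide to an alkene.

On the left stands the nitrile sulfide `[S-:3][N+:2]#[C:5]c1ccc(Cl)cc1`. Its chain runs from C5 through N2 to S3, with a triple bond between C5 and N2, a formal plus charge on N2 and a formal minus charge on S3. C5 bears a benzene ring with chlorine at the para position. Its partner is the alkene `[CH2:6]=[CH:8]c1ncco1`, a vinyl group on an oxazole ring. C8 is the inner vinyl carbon: it has one hydrogen and is bonded to the oxazole carbon that lies between the ring oxygen and the ring nitrogen. C6 is the terminal vinyl carbon, with two hydrogens.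

The right side is `Clc1ccc([C:5]2=[N:2][S:3][C@@H:8](c3ncco3)[CH2:6]2)cc1`, one neutral molecule built on a five-membered ring with sulfur and nitrogen side by side. In it, C5 joins C6 and S3 joins C8, and these new bonds close the ring. Among the drawn bonds, none breaks. C5-N2 drops from a triple to a double bond, and C6-C8 drops to a single bond. The formal charges on N2 and S3 are gone on the product side. C6 is now a ring methylene between C5 and C8. C8 now carries S3, C6, the oxazole ring and one hydrogen, which makes it a stereocentre, and it is drawn as one configuration.

Reaction energies are differences between the separate, relaxed molecules of the two sides; one set of geometries, optimised at B3LYP-D3(BJ)/def2-SVP, serves both levels; all energies are electronic energies in the gas phase. From B3LYP/def2-SVP to B3LYP-D3(BJ)/def2-SVP this step's reaction energy goes from -33.5 kcal/mol to -42.2 kcal/mol, a shift of -8.7 kcal/mol. Within the class, over 792 counted steps, the median shift is -10.1 kcal/mol, with eight of ten between -11.9 kcal/mol and -8.1 kcal/mol; this step is among those counted and lies inside that span. With a further step of this class in hand, the estimate of the reaction energy at B3LYP-D3(BJ)/def2-SVP is the value at B3LYP/def2-SVP less 10.1 kcal/mol, usually to within 2.0 kcal/mol, that span's farthest reach from its median; such a margin covers the move from one level to the other and says nothing of the error left at the second. Worked on this step, -33.5 kcal/mol less 10.1 kcal/mol makes -43.6 kcal/mol; the calculation at B3LYP-D3(BJ)/def2-SVP has -42.2 kcal/mol; 1.4 kcal/mol apart, inside the margin.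

How often such an estimate holds was counted on some computed cases of the class; for further cases it may hold less often.

This step's reaction energy is better taken from ωB97M-V/def2-TZVP, which on the same geometries gives -51.1 kcal/mol.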